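Student: If a paper quotes one barrier for this cycloaddition, how does that number look at other levels of theory?

Tutor: Let us start with the two molecules as drawn. The diene `O=[N+]([O-])/[CH:6]=[CH:4]/[CH:1]=[CH2:5]` carries a nitro group on C6, at one end of its four-carbon chain; the other end, C5, is a plain methylene carbon, and C4 and C1 lie between them. Its partner `CO/[CH:2]=[CH:3]/C#N` has a methoxy group on C2 and a cyano group on C3, one on each carbon of its double bond. In the product `CO[C@@H:2]1[C@@H:6]([N+](=O)[O-])[CH:4]=[CH:1][CH2:5][C@H:3]1C#N` the carbon with the nitro group is joined to the carbon with the methoxy group, and the methylene carbon is joined to the carbon with the cyano group. So C5-C3 forms and C6-C2 forms, which closes a cyclohexene. Inside the chain, C5-C1 drops to a single bond and C4-C6 drops to a single bond, while C1-C4 rises to a double bond. In the partner, C3-C2 drops to a single bond. At the saddle point the reacting atoms form a ring of six atoms, and the approach is endo.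

The saddle point and the minima on both sides were optimised at B3LYP-D3(BJ)/def2-SVP in the gas phase. Every other level is a single point on those same structures. Two questions are then open. How high is the barrier at each level? And how far does each level stand from the one that gave the structures?

A convention comes before any energy: energies are given in electronic energy at B3LYP-D3(BJ)/def2-SVP in the gas phase, unless something else is named, and a barrier is counted from the separated molecules.

For the barriers, keeping the structures of the saddle point and of the minima on both sides as B3LYP-D3(BJ)/def2-SVP gave them, the barrier in electronic energy above the separated molecules in the gas phase is 15.1 kcal/mol at B3LYP-D3(BJ)/def2-SVP, 19.7 kcal/mol at B3LYP-D3(BJ)/def2-TZVP, 19.4 kcal/mol at M06-2X/6-311+G(d,p), 22.0 kcal/mol at M06-2X/def2-TZVP and 19.0 kcal/mol at ωB97X-D/def2-SVP.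

Now the reaction energies, in the same order of levels. At the level of the structures the calculation finds a reaction energy of -36.9 kcal/mol in electronic energy between the separate, relaxed molecules of the two sides at B3LYP-D3(BJ)/def2-SVP in the gas phase. With the other basis set on this method comes a reaction energy of -29.4 kcal/mol in electronic energy between the separate, relaxed molecules of the two sides at B3LYP-D3(BJ)/def2-TZVP//B3LYP-D3(BJ)/def2-SVP in the gas phase. The next pair of levels yields a reaction energy of -41.2 kcal/mol in electronic energy between the separate, relaxed molecules of the two sides at M06-2X/6-311+G(d,p)//B3LYP-D3(BJ)/def2-SVP in the gas phase and then a reaction energy of -37.9 kcal/mol in electronic energy between the separate, relaxed molecules of the two sides at M06-2X/def2-TZVP//B3LYP-D3(BJ)/def2-SVP in the gas phase. The remaining level has a reaction energy of -44.9 kcal/mol in electronic energy between the separate, relaxed molecules of the two sides at ωB97X-D/def2-SVP//B3LYP-D3(BJ)/def2-SVP in the gas phase.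

That leaves your actual question, the shifts of the barrier against the starting level. Going from B3LYP-D3(BJ)/def2-SVP to B3LYP-D3(BJ)/def2-TZVP//B3LYP-D3(BJ)/def2-SVP, in electronic energy in the gas phase, raises the barrier, counted from the separated molecules, by 4.6 kcal/mol. Going from B3LYP-D3(BJ)/def2-SVP to M06-2X/6-311+G(d,p)//B3LYP-D3(BJ)/def2-SVP, in electronic energy in the gas phase, raises the barrier, counted from the separated molecules, by 4.3 kcal/mol. Going from B3LYP-D3(BJ)/def2-SVP to M06-2X/def2-TZVP//B3LYP-D3(BJ)/def2-SVP, in electronic energy in the gas phase, raises the barrier, counted from the separated molecules, by 6.9 kcal/mol. Going from B3LYP-D3(BJ)/def2-SVP to ωB97X-D/def2-SVP//B3LYP-D3(BJ)/def2-SVP, in electronic energy in the gas phase, raises the barrier, counted from the separated molecules, by 3.9 kcal/mol.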